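`N#Cc1ccc([CH:4]=[CH2:3])cc1.FC(F)(F)[C:6](=[O:9])[O:5][OH:10]>>N#Cc1ccc([C@H:4]2[CH2:3][O:10]2)cc1.FC(F)(F)[C:6]([OH:9])=[O:5]`

`CC(=O)c1ccc([CH:4]=[CH2:3])cc1.FC(F)(F)[C:6](=[O:9])[O:5][OH:10]>>CC(=O)c1ccc([C@H:4]2[CH2:3][O:10]2)cc1.FC(F)(F)[C:6]([OH:9])=[O:5]`

Each of the two reactions drawn here, read from left to right, is an epoxidation of an alkene by a peracid (the Prilezhaev reaction).

The single change between the two structures is the group on the benzene ring: the 4-cyanophenyl member carries a cyano group where the 4-acetylphenyl member carries an acetyl group. The ring is bonded directly to C4, and the changed group stands para to that bond, further off from the reacting atoms, and takes part in none of the bond changes. Each alkene is a para-substituted styrene whose vinyl unit consists of C4, a methine carbon, and C3, a terminal methylene carbon. The oxidant in both members is trifluoroperacetic acid, in which a trifluoromethyl group stands on the carbonyl carbon C6. C6 is double-bonded to O9 and single-bonded to O5, and the chain continues from O5 to O10, which carries H10. In both reactions O10 passes to the alkene: C3-O10 and C4-O10 form, and O10-O5 breaks. H10 passes from one oxygen to another in the same step: O10-H10 breaks and H10-O9 forms. C3-C4 drops to a single bond, O5-C6 rises to a double bond, and C6-O9 drops to a single bond. The products are trifluoroacetic acid and, in each member, an aryl epoxide. The epoxide's three-membered ring holds two carbons and one oxygen.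

Two barriers that lie 1.0 kcal/mol or less apart count as too close to call; each structure is the one optimised at B3LYP-D3(BJ)/def2-SVP, whatever the level of its energy; electronic energy and the gas phase hold for every barrier here; both members' barriers are counted from the separated molecules.

The 4-cyanophenyl member's barrier stands at 22.9 kcal/mol and the 4-acetylphenyl member's at 21.7 kcal/mol at M06-2X/def2-TZVP, a gap of 1.2 kcal/mol with the 4-acetylphenyl member as the lower.

At ωB97M-V/def2-TZVP the calculation gives 19.5 kcal/mol for the 4-cyanophenyl member and 18.2 kcal/mol for the 4-acetylphenyl member: the 4-acetylphenyl member has the lower one, by 1.3 kcal/mol.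

Between M06-2X/def2-TZVP and ωB97M-V/def2-TZVP the two barriers move by -3.4 kcal/mol (the 4-cyanophenyl member) and -3.5 kcal/mol (the 4-acetylphenyl member); the gap between the two, counted as the 4-acetylphenyl member's barrier less the 4-cyanophenyl member's, changes from -1.2 kcal/mol to -1.3 kcal/mol, by 0.1 kcal/mol.

Taking the counted pairs of the class together, 570 pairs of 412 reactions, 4.1 kcal/mol is the median size of a barrier's move and 0.2 kcal/mol that of a gap's; eight of ten gaps move by 0.5 kcal/mol or less; 443 of the pairs have a gap that is called at M06-2X/def2-TZVP: at ωB97M-V/def2-TZVP the order is kept in 422 of these, turned round in none and too close to call in 21; the count holds this pair too.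

For a further pair of this class, take the gap at M06-2X/def2-TZVP as the estimate of the gap at ωB97M-V/def2-TZVP, usually to within 0.5 kcal/mol; a barrier by itself moves by 4.1 kcal/mol in the median, at least twice as far as a gap (0.2 kcal/mol); the 0.5 kcal/mol comes from the spread of the gaps' moves and holds nothing of the error of either level.

This pair's gap moves by 0.1 kcal/mol, within the 0.5 kcal/mol that eight of ten keep; and the order stands: the lower barrier is the 4-acetylphenyl member's at M06-2X/def2-TZVP and at ωB97M-V/def2-TZVP.

How often such an estimate holds was counted on some computed cases of the class; for further cases it may hold less often.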